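The forecaster thought at once of the two ends of the triple bond, and it reasoned that they should differ. I set the step down as drawn: `[Cl:9][C:2][Cl:4].COC(OC)[C:5]#[C:6]C>>COC(OC)[C:5]1=[C:6](C)[C@@:2]1([Cl:9])[Cl:4]`. The step drawn here, read from left to right, is an addition of a singlet carbene to an alkyne (a cyclopropene forms). Partner A is `[Cl:9][C:2][Cl:4]`, which bears C2, Cl4 and Cl9, and partner B is `C[C:6]#[C:5]C(OC)OC`, which bears C5 and C6.

I read the drawing before anything else. C2 carries Cl9 and Cl4 and nothing more. C5 and C6 share the triple bond. C5 carries a carbon with two methoxy groups on it. C6 carries a methyl group. On the right of the arrow, the product holds a three-membered ring. C2-C6 forms, and C2-C5 forms. Between C5 and C6 the product shows a double bond. Both chlorines stay on C2.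

The forecaster reasoned that the carbene carbon would be electrophilic. It reasoned that C2 would engage the richer alkyne carbon more closely. The forecaster judged that the methyl group would make C6 the more nucleophilic end, which is probably a mistake, since a methyl group usually makes the far carbon, here C5, the more nucleophilic one. It thought that the oxygens on the group at C5 would pull charge away, and it thought that this group would obstruct the approach. The forecaster concluded that C2-C6 should be the shorter contact at the transition state, and that C2-C5 should be the longer one. The forecaster reasoned that the addition would release energy. It pictured long forming bonds and a largely intact triple bond at the transition state. It concluded that the transition state would be early. The forecaster thought that the group at C5 would slightly deactivate the alkyne, and it thought that the chlorines would temper the carbene. It inferred a definite barrier from those two effects.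

Now I go to the calculation, and I take the geometry before the energy. The calculation locates a saddle point with a single imaginary frequency of 233i cm-1. Of the stretching of the two forming bonds in the imaginary mode, C2-C6 makes up 80%. I take the methyl end of the triple bond now. The optimised structure has C2-C6 measuring 2.20 Å at the transition state. The forecast of 2.25 Å for C2-C6 was 0.05 Å too long, which counts as a hit. I move to the other alkyne carbon. There the structure has C2-C5 measuring 2.57 Å. The forecast of 2.50 Å for C2-C5 was 0.07 Å too short, which counts as a hit. I want a yardstick for both contacts. The end of the path gives it, with C2-C6 measuring 1.46 Å at the product end of the path and C2-C5 measuring 1.45 Å.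

How far have the bonds come? I need bond orders for that. Charges are IAO charges and bond orders are Wiberg bond orders in the IAO basis, at B3LYP-D3(BJ)/def2-SVP. The two new contacts show a C2-C6 bond order of 0.25 at the transition state and a C2-C5 bond order of 0.23. The link between the alkyne carbons shows a C6-C5 bond order of 2.52. The two chlorines show a Cl9-C2 bond order of 1.19 and a C2-Cl4 bond order of 1.20. Now I put those into progress. C2-C6 has covered 23% of the way to its product bond order, and C2-C5 has covered 20% of the way to its product bond order. On average the two forming bonds stand at 21% of their change in bond order. The blind forecast that the transition state would be early holds: this is an early transition state.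

Where has the charge gone? Partner A has taken up 0.17 e of charge at the transition state, and partner B has given up 0.17 e of charge at the transition state. I check the alkyne carbons one at a time. The path shows 0.00 e on C6 at the reactant end of the path and 0.04 e on C6 at the transition state. Its neighbour shows -0.09 e on C5 at the reactant end of the path and -0.04 e on C5 at the transition state.

Energies are next. Unless something else is named, an energy here is an electronic energy at PBE0-D3(BJ)/def2-TZVP on geometries from B3LYP-D3(BJ)/def2-SVP in the gas phase, and a barrier is counted from the separated molecules. Which orbital pair stands closer? The gap from the HOMO of partner B to the LUMO of partner A at B3LYP-D3(BJ)/def2-SVP, 3.7 eV, is smaller than the gap from the HOMO of partner A to the LUMO of partner B at B3LYP-D3(BJ)/def2-SVP, 8.0 eV. What does each partner pay to reach the saddle point geometry? Partner A pays an electronic distortion energy of partner A of 0.5 kcal/mol at B3LYP-D3(BJ)/def2-SVP in the gas phase. Partner B pays an electronic distortion energy of partner B of 0.9 kcal/mol at B3LYP-D3(BJ)/def2-SVP in the gas phase. Against those two costs stands an electronic interaction energy of -8.7 kcal/mol between the two distorted partners at the transition state at B3LYP-D3(BJ)/def2-SVP in the gas phase. I look at the whole step now. Its balance is a -77.0 kcal/mol reaction energy in electronic energy between the separate, relaxed molecules of the two sides at PBE0-D3(BJ)/def2-TZVP//B3LYP-D3(BJ)/def2-SVP in the gas phase.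

The barriers remain, and I take them one at a time. I begin with a barrier in electronic energy above the complex of the two partners at PBE0-D3(BJ)/def2-TZVP//B3LYP-D3(BJ)/def2-SVP in the gas phase that comes to 1.0 kcal/mol. The second one is a barrier in electronic energy above the separated molecules at PBE0-D3(BJ)/def2-TZVP//B3LYP-D3(BJ)/def2-SVP in the gas phase that comes to -5.3 kcal/mol. The blind forecast of 9.5 kcal/mol for the barrier in electronic energy above the separated molecules at PBE0-D3(BJ)/def2-TZVP//B3LYP-D3(BJ)/def2-SVP in the gas phase was 14.8 kcal/mol too high. With the geometries unchanged, a better level, ωB97M-V/def2-TZVP, gives this step a reaction energy of -70.0 kcal/mol.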